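On the left, the ketene `C[CH:3]=[C:1]=O` carries a methyl group and a hydrogen on C3, while C1 is the middle carbon of the chain and bears its own oxygen. The aldehyde `COc1ccccc1[CH:5]=[O:8]` has a hydrogen on C5 and a benzene ring, with a methoxy group on the ring carbon next to the one holding C5; O8 is the aldehyde oxygen. On the right stands `COc1ccccc1[C@@H:5]1[C@H:3](C)[C:1](=O)[O:8]1`.

As drawn, from left to right, this step is a [2+2] cycloaddition of a ketene with a carbonyl compound to a beta-lactone.

Two new bonds appear on the product side: C3-C5 forms between the methyl-bearing carbon of the ketene and the aldehyde carbon, and C1-O8 forms between the middle ketene carbon and the aldehyde oxygen. Two double bonds are gone: C3-C1 drops to a single bond, and C5-O8 drops to a single bond. The product holds one four-membered ring, a cyclic ester. C1 is the carbonyl carbon of that ester, with its doubly bonded oxygen outside the ring. C3 bears the methyl group, a hydrogen, C1 and C5. C5 bears the benzene ring, a hydrogen, C3 and O8. Each of these two carbons has four different groups, and the product is drawn with a defined configuration at both.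

A reaction energy is the difference between the separate, relaxed molecules of the two sides; one set of geometries, optimised at B3LYP-D3(BJ)/def2-SVP, serves both levels; electronic energies in the gas phase are used throughout. This step's reaction energy is -31.9 kcal/mol at B3LYP-D3(BJ)/def2-SVP and -26.1 kcal/mol at B3LYP-D3(BJ)/def2-TZVP; that is a shift of +5.8 kcal/mol. Among the 383 steps counted for this class, the median shift is +6.3 kcal/mol, with eight of ten between +5.4 kcal/mol and +7.4 kcal/mol; this step is among those counted and lies inside that span. As to a further step of the class, add 6.3 kcal/mol to its reaction energy at B3LYP-D3(BJ)/def2-SVP to estimate the one at B3LYP-D3(BJ)/def2-TZVP, allowing 1.1 kcal/mol, that span's farthest reach from its median; such a margin covers the move from one level to the other and says nothing of the error left at the second. Worked on this step, -31.9 kcal/mol plus 6.3 kcal/mol makes -25.6 kcal/mol; at B3LYP-D3(BJ)/def2-TZVP the calculation gives -26.1 kcal/mol, a gap of 0.5 kcal/mol, inside the margin. With the geometries unchanged, a better level, ωB97M-V/def2-TZVP, gives this step a reaction energy of -34.0 kcal/mol.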